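Here is my step: `n1cccc(-c2[c:13]3[c:9](ccc2)[n:5][c:8]([cH:11][cH:7]3)[O:4][C:12](C)([CH:2]=[CH2:1])C)c1>>[c:9]12[c:13](c(-c3cnccc3)ccc2)=[CH:7][C@@H:11]([C:8]([N:5]=1)=[O:4])[CH2:1][CH:2]=[C:12](C)C`. The forecaster thought the product would be costly. It reasoned that the pyridine ring would lose its arene character. It also reasoned that the benzo ring would be forced into an ortho-quinoid pattern.

In kind, the step is the Claisen rearrangement of an allyl aryl ether.

I read the drawing myself now. In the reactant O4 links C8 to C12. C12 carries two methyl groups and the vinyl group of C2 and C1. C8 sits in the ring between N5 and C11. C1-C11 forms and C12-O4 breaks. In the product C8 carries O4 as a carbonyl, C12 is double-bonded to C2, C1-C2 has dropped to a single bond, and C11 carries a hydrogen and the chain through C1. I commit to that reading.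

Back to the forecaster. It reasoned that the ring bond at C11 would be poorly localized. It reasoned that C11 would be a weaker nucleophilic terminus than the ortho carbon of a simple aryl ether. That should put the barrier above that of a phenyl ether. Two features should pull the other way. The forecaster argued that the tertiary carbon C12 would stabilize developing positive charge. It reasoned that O4 would leave well because charge could spread into an amide-like unit through N5. Both should weaken the carbon-oxygen bond and lower the barrier. It concluded on one figure for the barrier.

Then the geometry. It pictured a loose and somewhat dissociative transition state. It expected C12-O4 to be strongly stretched because the tertiary center should give way easily. It expected C1-C11 to be partly formed because the step should be uphill and the transition state late.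

That is the forecast, and I leave it there. Now I take the numbers one at a time, height to begin with.

Values are gas-phase electronic energy, measured from the starting minimum. Energies and coordinates rest on a neural network potential, OrbMol v2. This step carries a 44.3 kcal/mol barrier. The blind guess of 34.0 kcal/mol for the barrier ended up 10.3 kcal/mol too low. For the step as a whole I note a reaction energy of 25.5 kcal/mol, from the first minimum to the last. The barrier is that of one starting conformer.

Now the bonds, and I go through them group by group. GFN2-xTB gave the bond orders, of Wiberg's kind. Around O4 and N5 I read an O4-C8 bond order of 1.51 at the saddle point, a C8-N5 bond order of 1.24 and a C9-N5 bond order of 1.44. The allyl chain shows a C2-C12 bond order of 1.45 and a C1-C2 bond order of 1.43. In the ring I read a C11-C7 bond order of 1.34 and a C7-C13 bond order of 1.43. The two bonds drawn as forming and breaking show a C1-C11 bond order of 0.37 and a C12-O4 bond order of 0.18.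

Lengths remain, and I take the bond that forms. My yardstick is C1-C11 measuring 1.57 Å in the path's last minimum. Opposite it stands C1-C11 measuring 2.11 Å in the transition structure. The guess of 2.25 Å for C1-C11 lay 0.14 Å too long.

Now the bond that breaks. Here my yardstick is C12-O4 measuring 1.46 Å at the reactant end. Opposite it stands C12-O4 measuring 2.25 Å in the transition state. The forecast of 2.45 Å for C12-O4 proved 0.20 Å too long. The potential mimics ωB97M-V/def2-TZVPD. One shift fitted to DFT on like steps lowered the energy of the saddle point by three tenths of a kcal/mol.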